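Which bonds change in `FC(F)(F)[C:9](=[CH2:6])/[CH:7]=[CH:2]/CCC/[CH:1]=[CH:5]/C(F)(F)F>>FC(F)(F)[C:9]1=[CH:7][C@H:2]2CCC[C@H:1]2[C@H:5](C(F)(F)F)[CH2:6]1`, which groups sit at the reacting atoms, and what does the step cost?

As drawn, from left to right, this step is an intramolecular Diels-Alder reaction.

Two bonds have to be made, C6-C5 and C2-C1, and no bond has to be broken outright. C6-C9 drops to a single bond, C7-C2 drops to a single bond and C5-C1 drops to a single bond, while C9-C7 rises to a double bond.

The reactant is one open chain that holds both reacting parts. At one end stands the diene of four carbons, C6, C9, C7 and C2. C6 is a methylene end with two hydrogens, C9 bears a trifluoromethyl group and no hydrogen, and C7 and C2 bear one hydrogen each. The double bond C7-C2 is trans as drawn, with C9 on one side and the tether on the other. At the far end stands the double bond C5-C1, also trans as drawn: C1 bears one hydrogen and the tether, C5 bears one hydrogen and the second trifluoromethyl group. The tether is three methylene groups running from C2 to C1, and these take part in no bond change. The two ends of the diene, C6 and C2, take up the new bonds, and their partners are C5 and C1.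

The product holds a new six-membered ring of C6, C9, C7, C2, C1 and C5, fused along C2-C1 to a new five-membered ring closed through the tether. C9-C7 is the one double bond of the product, with its trifluoromethyl group on C9. C2, C1 and C5 are now stereocentres with one hydrogen each, and C6 is a ring methylene between C5 and C9.

B3LYP-D3(BJ)/def2-SVP for energies, geometries and harmonic frequencies alike, an ideal gas at 298.15 K and 1 atm; in this class one molecule passes through the saddle point, and barriers count from the reactant at its lowest located minimum.

From electronic to Gibbs free energy a barrier adds three changes: zero-point energy, thermal enthalpy, and entropy times minus the temperature.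

A correction of +3.9 kcal/mol leads from 19.0 kcal/mol in electronic energy to 22.9 kcal/mol in free energy.

One molecule keeps its translation and nearly all its rotation: the entropy term alone comes to +4.8 kcal/mol.

In the 338 reactions counted for this class the median correction is +4.1 kcal/mol, four in five from +2.8 kcal/mol to +5.1 kcal/mol; here it lies inside that range.

Among these reactions a correction of +4.1 kcal/mol brought the electronic barrier to the one in free energy, within a margin of 1.3 kcal/mol, in at least four cases in five.

Here: 23.1 kcal/mol by the sum, 22.9 kcal/mol by the calculation: 0.2 kcal/mol apart, inside the margin.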